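Reading the drawing first, `C[CH:4](O)NC[C:7](=O)[OH:8]>>C[C:4]1(O)NC[C:7]1=O.[OH2:8]`: C4 bears a methyl group, a hydroxyl group, H4 and an amine nitrogen, and C7 is the carbonyl carbon of a carboxylic acid whose hydroxyl oxygen is O8. A carbon-carbon bond forms, a hydrogen-oxygen bond forms, a carbon-hydrogen bond breaks and a carbon-oxygen bond breaks: this pattern the step shares with the other members of its class, steps that start from one molecule, all from two public data sets, all recomputed alike. Membership goes by the changing bonds and by which of them share an atom, not by what else the molecule bears; the largest member has 10 non-hydrogen atoms.

The reactant `C[CH:4](O)NC[C:7](=O)[OH:8]` is a single open chain. Its nitrogen carries one hydrogen and links C4 to a methylene carbon, and that methylene carbon is bonded to C7, with two atoms standing between C4 and C7 along the chain. O8 already carries a hydrogen of its own. C4-H4 breaks, and H4 goes to O8, where O8-H4 forms. C7-O8 breaks, and O8 departs with both hydrogens as water, `[OH2:8]`. At the saddle point the reacting atoms C4, H4, O8 and C7 form a ring of four atoms. In the product `C[C:4]1(O)NC[C:7]1=O`, C4-C7 closes a new ring of four atoms running through the nitrogen and the methylene carbon. C4 now bears the methyl group, the hydroxyl group, the nitrogen and C7, and C7 is a ring ketone carbon bonded to C4 and the methylene carbon.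

On geometries from B3LYP-D3(BJ)/def2-SVP throughout: electronic energies in the gas phase, with barriers from the minimum at the reactant end of the path. Between B3LYP-D3(BJ)/def2-SVP and ωB97M-V/def2-TZVP this step's barrier moves by +1.0 kcal/mol: from 89.0 kcal/mol to 90.0 kcal/mol. Of its class 37 steps are computed alike: for them that move has a median of +2.1 kcal/mol, and eight of ten lie between +0.9 kcal/mol and +3.9 kcal/mol: this step lies inside that span. For a next step of this class computed alike, add the class's median to its barrier at B3LYP-D3(BJ)/def2-SVP and allow 1.8 kcal/mol either way for the barrier at ωB97M-V/def2-TZVP: in the class itself that held for eight of ten or more of the steps. 1.0 kcal/mol is this step's miss with nothing added, 1.1 kcal/mol its miss with the median added (89.0 kcal/mol gives 91.1 kcal/mol, against 90.0 kcal/mol at ωB97M-V/def2-TZVP); the second is within the allowance; on this step the median added makes the miss larger, not smaller. This step is itself among the 37 steps counted.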